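Which bonds change in `[N-:5]=[N+:6]=[O:2].COC(=O)[C:7]1=[CH:4]C(=O)C=CC1=O>>COC(=O)[C@:7]12C(=O)C=CC(=O)[C@H:4]1[N:5]=[N:6][O:2]2`, and how high is the barrier of this step?

O2-C7 and N5-C4 have to be made, and O2-N6 and C7-C4 each drop to a single bond. The drawn structures show where these bonds lie. The small partner is a chain of three atoms, with N5 at one end, N6 in the middle and O2 at the other end. Double bonds join N5 to N6 and N6 to O2, N5 bears the formal negative charge and N6 the formal positive charge. The large partner is a six-membered ring with two ketone carbonyl groups opposite each other and two carbon-carbon double bonds. One of these double bonds is C7-C4. C7 carries the methyl ester group, C4 carries a hydrogen, and each of the two is also bonded to a ring carbonyl carbon. The other ring double bond lies between two unlabelled carbons and stands unchanged in the product.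

The ends of the chain add across C7-C4: O2 goes to C7, the carbon with the ester group, and N5 goes to C4, the carbon with the hydrogen. Both new bonds belong to the same step. The product as drawn has a new five-membered ring, made of C7, O2, N6, N5 and C4, fused to the six-membered ring along C7-C4. N5, N6 and O2 are all neutral as drawn, and C7 and C4 are both stereocentres. At the saddle point the reacting atoms form a ring of five atoms, and a carbonyl group conjugated with the reacting C7-C4 double bond is s-cis to that bond. How high that saddle point stands is a matter for the calculation.

Each number in a solvent rests on single points at the gas-phase geometries, in electronic energy at B3LYP-D3(BJ)/def2-SVP, and is set against the gas phase; the barrier is counted from the complex of the two partners; up to 0.5 kcal/mol counts as about the same. The saddle point in question joins O2 to C7 and N5 to C4. For it the calculation gives a barrier of 31.3 kcal/mol in the gas phase. With the conductor-like model, acetonitrile leaves the barrier unchanged to the tenth of a kcal/mol; toluene leaves it unchanged to the tenth of a kcal/mol: both count as about the same as in the gas phase. The ester group on C7 and both ring carbonyl groups appear unchanged in the product. With SMD, acetonitrile lowers the barrier by 0.5 kcal/mol; toluene leaves it unchanged to the tenth of a kcal/mol: both count as about the same as in the gas phase. The conductor-like model and SMD lie within 0.5 kcal/mol of each other in the barrier, for each solvent. The charges are IAO charges. The labelled atoms are O2, N5 and N6 of the chain and C4 and C7 of the ring, and at them O2-C7 and N5-C4 form and O2-N6 and C7-C4 each drop to a single bond. At the transition state the labelled atoms bear 0.28 e less charge, signs aside, than at the reactant end of the path. Take 100 steps computed alike whose labelled atoms bear over 0.10 e less charge, signs aside, at the transition state: acetonitrile in the conductor-like model lowers the barrier in 31 of them, leaves it about the same in 36 and raises it in 33; this step is among the 36 with about the same barrier; in SMD acetonitrile leaves this step's barrier about the same.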